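Straight off the drawing of `CC(C)O[C:9]([N-:6][N+:4]#[C:2]C)=[O:7]>>CC(C)O[c:9]1[n:6][n:4][c:2](C)[o:7]1`: a methyl group sits on C2, an isopropoxy group sits on C9, and C9 also carries O7.

The step drawn here, read from left to right, is a ring closure of an N-acyl nitrile imine to a 1,3,4-oxadiazole.

Reactant, for later me: `CC(C)O[C:9]([N-:6][N+:4]#[C:2]C)=[O:7]` is one open chain, a single molecule with no partner. Reading along it from the methyl end gives the methyl carbon, C2, N4, N6, C9, and then O7 at the far end. C2 and N4 share a triple bond. N4 has the formal plus charge. N6 has the formal minus charge and is bonded to N4 and to C9, each by a single bond as drawn. C9 has three neighbours: N6, O7 through a double bond, and the isopropoxy oxygen through a single bond. O7 has C9 as its only neighbour. C2 has two neighbours, N4 and the methyl carbon.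

Now the changes. C2 and O7 are joined through N4, N6 and C9, so a bond between them closes a ring. C2-O7 forms, and that is the one new link between atoms that were unbonded. C2-N4 goes from a triple to a double bond. N6-C9 rises to a double bond. C9-O7 drops to a single bond. Nothing breaks as drawn. The methyl group and the isopropoxy group take no part in these bond changes.

The product `CC(C)O[c:9]1[n:6][n:4][c:2](C)[o:7]1` is a five-membered ring with no formal charges. C2 now bears the methyl group, a double bond to N4 and a single bond to O7, and C9 now bears the isopropoxy group, a double bond to N6 and a single bond to O7.

In this class one molecule passes through the saddle point; level, geometries and harmonic frequencies: B3LYP-D3(BJ)/def2-SVP; an ideal gas, 298.15 K, 1 atm; barriers count from the reactant at its lowest located minimum.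

The Gibbs free energy of activation is the electronic barrier plus the changes in zero-point energy and thermal enthalpy, plus the entropy term, which is minus the temperature times the change in entropy.

This reaction's barrier: 12.0 kcal/mol in electronic energy, 12.9 kcal/mol in free energy; the correction is +0.9 kcal/mol.

By itself the entropy term is +2.1 kcal/mol: on one molecule's way to the saddle point, translation and nearly all rotation stay as they were.

97 reactions counted for the class: a median correction of +0.8 kcal/mol, four in five between +0.4 kcal/mol and +1.4 kcal/mol; here it lies inside that range.

For a further reaction of the class: its electronic barrier plus 0.8 kcal/mol, margin 0.6 kcal/mol: enough in at least four of five counted reactions.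

12.0 kcal/mol plus 0.8 kcal/mol makes 12.8 kcal/mol; computed: 12.9 kcal/mol; the gap, 0.1 kcal/mol, lies inside the margin.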